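`FC(F)(F)C(F)(F)[C:2](/[CH:8]=[CH:1]\[CH:7]=[CH2:5])=[O:3]`

Which bonds change in the step below, what does each reacting atom bear, and what barrier does the calculation give for it? A pentafluoroethyl group sits on the carbonyl carbon C2, and hydrogen is the sole other substituent along the chain, in the reaction `FC(F)(F)C(F)(F)[C:2](/[CH:8]=[CH:1]\[CH:7]=[CH2:5])=[O:3]>>FC(F)(F)C(F)(F)[C:2]1=[CH:8][CH:1]=[CH:7][CH2:5][O:3]1`. The step drawn here, read from left to right, is a 6 pi electrocyclic ring closure.

The reactant `[CH2:5]=[CH:7]/[CH:1]=[CH:8]\[C:2](=[O:3])C(F)(F)C(F)(F)F` is an open-chain conjugated ketone. C2 carries O3 by a double bond, and by single bonds the pentafluoroethyl group and C8. The chain runs on from C8 through C1 and C7 to C5, with double bonds between C1 and C8 and between C7 and C5, and a single bond between C1 and C7. C8, C1 and C7 each bear one hydrogen, and C5 is a methylene end with two. The C1-C8 double bond holds C2 and C7 cis to each other. O3 and C5 are the two ends of the conjugated chain, and in the reactant they share no bond.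

The new bond is C5-O3, between the methylene end and the carbonyl oxygen. C2-O3 drops to a single bond. C8-C2 rises to a double bond. C1-C8 drops to a single bond, C7-C1 rises to a double bond, and C5-C7 drops to a single bond. No bond breaks in this step, and the pentafluoroethyl group stays on C2.

The product `FC(F)(F)C(F)(F)[C:2]1=[CH:8][CH:1]=[CH:7][CH2:5][O:3]1` holds a six-membered ring of five carbons and one oxygen. In it O3 stands between C2 and C5, C2 bears the pentafluoroethyl group on its double bond to C8, and C5 keeps its two hydrogens.

Geometries from B3LYP-D3(BJ)/def2-SVP; on them electronic energies in the gas phase, barriers from the reactant at its lowest located minimum. At B3LYP-D3(BJ)/def2-SVP this step's barrier is 20.6 kcal/mol, at B3LYP-D3(BJ)/def2-TZVP 21.2 kcal/mol: a move by +0.6 kcal/mol. The 171 steps of its class computed alike show +0.6 kcal/mol in the median for that change, eight of ten between +0.1 kcal/mol and +1.0 kcal/mol: this step lies inside that span. What to allow for on a next step of this class computed alike: 0.5 kcal/mol around the barrier at B3LYP-D3(BJ)/def2-SVP with the class's median added, as in eight of ten or more of these steps. Tried on this step: 21.2 kcal/mol expected, 21.2 kcal/mol found at B3LYP-D3(BJ)/def2-TZVP: off by 0.0 kcal/mol, inside the allowance.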